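Which number do I quote as the barrier when one saddle point can be given several ways?

Start with the molecule, `O=[C:9]([CH:3]=[N+:1]=[N-:4])[CH2:2]c1ccccn1`. The carbonyl carbon C9 carries two groups: C3, the carbon of the diazo group that holds N1 and N4, and the methylene carbon C2, which bears the pyridine ring at the ring carbon next to the ring nitrogen. The step is `O=[C:9]([CH:3]=[N+:1]=[N-:4])[CH2:2]c1ccccn1>>[N:4]#[N:1].O=[C:9]=[CH:3][CH2:2]c1ccccn1`. C2-C9 breaks and C2-C3 forms, so the methylene group with its ring passes from C9 to C3. C3-N1 breaks as well, and N1 and N4 leave as `N#N`. C9-C3 rises to a double bond in the product `O=[C:9]=[CH:3][CH2:2]c1ccccn1`, where C9 keeps its oxygen.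

The open questions are these. How high does the saddle point of this change lie? In which kind of energy is that height counted? From which structure does the count begin?

We need one convention to begin with: unless something else is named, an energy here is an electronic energy at ωB97M-V/def2-TZVP on geometries from B3LYP-D3(BJ)/def2-SVP in the gas phase, and a barrier is counted from the reactant at its lowest located minimum. On that footing the calculation arrives at a barrier in electronic energy above the reactant at its lowest located minimum at ωB97M-V/def2-TZVP//B3LYP-D3(BJ)/def2-SVP in the gas phase that comes to 33.7 kcal/mol.

The next kind of energy brings in zero-point vibration, and here going from electronic energy to electronic energy with zero-point energy at B3LYP-D3(BJ)/def2-SVP in the gas phase lowers the barrier, counted from the reactant at its lowest located minimum, by 3.8 kcal/mol. The height itself then stands as a barrier in electronic energy with zero-point energy above the reactant at its lowest located minimum at ωB97M-V/def2-TZVP//B3LYP-D3(BJ)/def2-SVP in the gas phase that comes to 29.9 kcal/mol.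

The enthalpy of activation is the heat content of the saddle point minus that of the reactant, with zero-point and thermal motion counted in. For this step the computed value is a barrier in enthalpy above the reactant at its lowest located minimum at ωB97M-V/def2-TZVP//B3LYP-D3(BJ)/def2-SVP in the gas phase that comes to 30.7 kcal/mol. Seen as a shift, going from electronic energy to enthalpy at B3LYP-D3(BJ)/def2-SVP in the gas phase lowers the barrier, counted from the reactant at its lowest located minimum, by 3.0 kcal/mol.

Free energy follows, with the harmonic treatment of the vibrations, and the calculation places the saddle point at a barrier in free energy (harmonic, 1 atm) above the reactant at its lowest located minimum at ωB97M-V/def2-TZVP//B3LYP-D3(BJ)/def2-SVP in the gas phase that comes to 28.1 kcal/mol. As a shift, going from electronic energy to free energy (harmonic, 1 atm) at B3LYP-D3(BJ)/def2-SVP in the gas phase lowers the barrier, counted from the reactant at its lowest located minimum, by 5.6 kcal/mol.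

The low modes can also be handled after Grimme, and that treatment yields a barrier in free energy (low modes after Grimme, 1 atm) above the reactant at its lowest located minimum at ωB97M-V/def2-TZVP//B3LYP-D3(BJ)/def2-SVP in the gas phase that comes to 28.8 kcal/mol.

Then comes the standard state, where the molar convention gives a barrier in free energy (harmonic, 1 M) above the reactant at its lowest located minimum at ωB97M-V/def2-TZVP//B3LYP-D3(BJ)/def2-SVP in the gas phase that comes to 28.1 kcal/mol beside a barrier in free energy (low modes after Grimme, 1 M) above the reactant at its lowest located minimum at ωB97M-V/def2-TZVP//B3LYP-D3(BJ)/def2-SVP in the gas phase that comes to 28.8 kcal/mol.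

That leaves the starting point. Every figure so far counts from the reactant at its lowest located minimum. The path itself ends at a minimum of its own on the reactant side, and for that zero the calculation holds a barrier in electronic energy above the minimum at the reactant end of the path at ωB97M-V/def2-TZVP//B3LYP-D3(BJ)/def2-SVP in the gas phase that comes to 33.6 kcal/mol.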